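Start with what is drawn. The reactant `C=[C:1]([C:3](N)=[C:4](N)[NH2:9])[CH3:5]` has C1 as the inner carbon of a terminal double bond, and C1 also carries the methyl carbon C5. Next to C1 sits C3, which bears an amino group and is double-bonded to C4. C4 bears two amino groups. One of them is N9, and one of its hydrogens is H9. The products are methane, `[CH4:5]`, and the fragment `[H]/[N:9]=[C:4](\N)[C:3](N)=[C:1]=C`.

Going from one side to the other, C5-C1 breaks and N9-H9 breaks, while C5-H9 forms. In the drawing C3-C1 rises to a double bond, which leaves C1 with two double bonds. C3-C4 drops to a single bond, and C4-N9 rises to a double bond. The reacting atoms C5, C1, C3, C4, N9 and H9 make up a ring of six atoms at the transition state.

A forecaster who saw only these structures expected a very costly step. The forecaster reasoned that a methyl carbon could not stabilise partial charge or radical character as it leaves. It reasoned that the bond from C1 to the methyl group was strong and unactivated. The amino groups were thought to help somewhat on the nitrogen side, yet the forecaster expected the barrier to stay very high. On the sequence, the forecaster argued that the methyl group would have to move away from C1 before it could reach H9, so the stretching of C5-C1 should come before the hydrogen moves. From this the forecaster concluded that the transition state would be late. It also pictured a path in two stages, with carbon-carbon stretching expected in one and hydrogen transfer with allene formation expected in the other.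

Now to the computed path, with two conventions stated once. For the energies, the level is B3LYP-D3(BJ)/def2-SVP in the gas phase and the energies are given in electronic energy, unless something else is named; a barrier is counted from the minimum at the reactant end of the path. For the bonding, the charges are IAO charges and the bond orders are of Wiberg's kind, in the IAO basis.

Look at the methyl group and at H9 near the reactant end of the stretch: at 5% of the stretch of the path in which the bonds change the electronic energy at B3LYP-D3(BJ)/def2-SVP in the gas phase is 37.0 kcal/mol above the minimum at the reactant end of the path, with C5-H9 at 1.95 Å (bond order 0.03), N9-H9 at 1.01 Å (0.87), C5-C1 at 1.89 Å (0.89).

The next thing to ask is where the top of the path stands. Here the transition state lies at 57% of the stretch of the path in which the bonds change. The climb to it is a barrier in electronic energy above the minimum at the reactant end of the path at B3LYP-D3(BJ)/def2-SVP in the gas phase that comes to 73.0 kcal/mol. On the same geometries, the second method yields a barrier in electronic energy above the minimum at the reactant end of the path at ωB97M-V/def2-TZVP//B3LYP-D3(BJ)/def2-SVP in the gas phase that comes to 77.5 kcal/mol. As to the height, the blind forecast of 58.0 kcal/mol for the barrier in electronic energy above the minimum at the reactant end of the path at B3LYP-D3(BJ)/def2-SVP in the gas phase came out 15.0 kcal/mol too low.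

What do the three bonds look like at the top? C5-C1 is further along than N9-H9 at the transition state, and at the transition state, C5-C1 is further along than C5-H9. On the position of the top itself, the blind forecast that the transition state would be late does not hold: judged by how far the bond changes have come, the transition state is central.

Beyond the top, the place to look is H9 and which of its two neighbours has it: at 76% of the stretch of the path in which the bonds change the electronic energy at B3LYP-D3(BJ)/def2-SVP in the gas phase is 54.8 kcal/mol above the minimum at the reactant end of the path, with C5-H9 at 1.10 Å (bond order 0.82), N9-H9 at 1.66 Å (0.12), C5-C1 at 2.46 Å (0.05).

That leaves the question of how the changes are spread over the path. For the two bonds to the hydrogen, along the path N9-H9 and C5-H9 change together. The blind forecast that C5-C1 would change before N9-H9 along the path has the numbers leaning for it: they put C5-C1 ahead, though not by enough on every measure for a firm call. Regarding the shape of the path, the forecast that the path would run in two stages does not hold: along the path the bonds change in one stage.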